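Across `O=[C:2]1[CH2:3][C@@:4](c2ccccc2)(c2ccc(Br)cc2)[O:5]1>>O=[C:2]=[O:5].Brc1ccc([C:4](c2ccccc2)=[CH2:3])cc1`, the bonds that have to be broken are C3-C2 and C4-O5, and no bond is made between atoms that are unbonded in the reactant. The step drawn here, read from left to right, is a loss of carbon dioxide from a beta-lactone ([2+2] cycloreversion to an alkene). The reactant `O=[C:2]1[CH2:3][C@@:4](c2ccccc2)(c2ccc(Br)cc2)[O:5]1` is a four-membered cyclic ester. Its ring runs through the carbonyl carbon C2, the methylene carbon C3, the quaternary carbon C4 and the ring oxygen O5. C2 carries the exocyclic carbonyl oxygen, which bears no label, and is bonded to C3 and O5. C3 has two hydrogens and stands between C2 and C4. Besides its bonds to C3 and O5, C4 bears a phenyl group and a para-bromophenyl group, so it has no hydrogen, and as drawn it is the stereocentre of the reactant. The bromine stands para to the bond that joins its ring to C4. Apart from the exocyclic oxygen on C2 and the hydrogens on C3, these two aryl groups are the only substituents that the lactone ring bears, and O5 carries none. Cutting C3-C2 parts the carbonyl carbon from the methylene carbon. Cutting C4-O5 parts the ring oxygen from the diaryl carbon. Two fragments result, one holding C2, O5 and the exocyclic oxygen, the other holding C3, C4 and both aryl groups. One fragment is carbon dioxide, `O=[C:2]=[O:5]`, in which O5-C2 rises to a double bond, and C2 is bonded to two oxygens and to no carbon. The other fragment is the alkene `Brc1ccc([C:4](c2ccccc2)=[CH2:3])cc1`, in which C3-C4 rises to a double bond. In this alkene C3 is a methylene end that keeps its two hydrogens, and C4 holds both aryl groups on the same alkene carbon. C4 has three neighbours in this product and is no stereocentre. The bromine, the aryl rings and the hydrogens on C3 take part in none of the bonds that change. The whole change of the step therefore lies in the four bonds of the ring: two break, and the two others rise to double bonds.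

At B3LYP-D3(BJ)/def2-SVP in the gas phase: electronic energies, counted from the minimum at the reactant end of the path; a bond's progress is the share made of its change in Wiberg bond order between the path's two ends. 27.0 kcal/mol up to the saddle point, -17.4 kcal/mol from end to end of the path. The saddle point has C3-C2 at 1.67 Å (bond order 0.71) and C4-O5 at 2.30 Å (bond order 0.13). There the two breaking bonds have come 55% of their way on the mean; in its class, 142 steps computed alike, the median is 59% and eight of ten lie between 57% and 60%: this step lies under the lower end of that span. Of these steps the half with a reaction energy of -14.7 kcal/mol or under has its saddle points at a median of 59%, the other half at 59%: within a point of each other: in this class the two halves do not part; this step is of the more downhill half. Beside two other classes computed alike, from the most downhill on, each with its median reaction energy and the median of how far the bonds have come at its saddle points: 273 steps of the kind a 1,3-dipolar cycloaddition of a nitrile imine to an alkene: -56.0 kcal/mol, 23%; this step's own class, 142 steps: -14.7 kcal/mol, 59%; 333 steps of the kind a cheletropic loss of carbon monoxide from a cyclic ketone to a diene: +28.4 kcal/mol, 58%. In 0 of every 100 steps of this step's class the bond that stands in C3-C2's place is further along at the saddle point than the one in C4-O5's, in 98 the other way round; in 2 the two are level or no call can be made; in this step C4-O5 is the further along. Eight of ten or more of the steps of this step's class keep within 2 points of its median; allow for as much on a next step of the class. On the same geometries the more reliable ωB97M-V/def2-TZVP gives this step a barrier of 34.7 kcal/mol.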